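Two bonds have to be made in `C[N-:1][N+:3]#[C:9]c1ccc([N+](=O)[O-])cc1.CC[C:4]#[CH:6]>>CC[c:4]1[n:1](C)[n:3][c:9](-c2ccc([N+](=O)[O-])cc2)[cH:6]1`: C9-C6 and N1-C4. Nothing in the drawing comes apart. C9-N3 and C6-C4 are drawn as triple bonds in the reactants and stand as ring bonds in the product. C9 bears the nitrophenyl group, N1 the methyl group, C4 the ethyl group and C6 its hydrogen. N1 carries the formal negative charge and N3 the formal positive charge. The drawn product has a five-membered ring with two adjacent nitrogens. The step drawn here, read from left to right, is a 1,3-dipolar cycloaddition of a nitrile imine to an alkyne.

Where does the geometry come from? The saddle point and the minima on both sides were optimised at B3LYP-D3(BJ)/def2-SVP in the gas phase. Every other level here is a single point on those geometries.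

How high is the barrier at the geometry's own level? Unless the sentence names something else, read every energy as electronic energy at B3LYP-D3(BJ)/def2-SVP in the gas phase and every barrier as measured from the separated molecules. The step has a 3.8 kcal/mol barrier above the separated molecules, in electronic energy at B3LYP-D3(BJ)/def2-SVP in the gas phase.

What do the other levels give for this saddle point? The first single point gives an 8.9 kcal/mol barrier above the separated molecules, in electronic energy at B3LYP/6-31G(d)//B3LYP-D3(BJ)/def2-SVP in the gas phase. The second has a 3.9 kcal/mol barrier above the separated molecules, in electronic energy at PBE0-D3(BJ)/def2-SVP//B3LYP-D3(BJ)/def2-SVP in the gas phase. The third comes to a 7.5 kcal/mol barrier above the separated molecules, in electronic energy at M06-2X/6-311+G(d,p)//B3LYP-D3(BJ)/def2-SVP in the gas phase. The final two share the name of a functional and differ in basis set. One of them gives a 6.2 kcal/mol barrier above the separated molecules, in electronic energy at ωB97X-D/def2-SVP//B3LYP-D3(BJ)/def2-SVP in the gas phase. The other has a 6.8 kcal/mol barrier above the separated molecules, in electronic energy at ωB97X-D/6-311+G(d,p)//B3LYP-D3(BJ)/def2-SVP in the gas phase.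

What lies between the two ends of the step? The geometry's own level gives a reaction energy of -114.0 kcal/mol between the separate, relaxed molecules of the two sides, in electronic energy at B3LYP-D3(BJ)/def2-SVP in the gas phase. In the same order as before, the single points start with a reaction energy of -106.7 kcal/mol between the separate, relaxed molecules of the two sides, in electronic energy at B3LYP/6-31G(d)//B3LYP-D3(BJ)/def2-SVP in the gas phase. Next comes a reaction energy of -124.7 kcal/mol between the separate, relaxed molecules of the two sides, in electronic energy at PBE0-D3(BJ)/def2-SVP//B3LYP-D3(BJ)/def2-SVP in the gas phase. The third entry is a reaction energy of -114.3 kcal/mol between the separate, relaxed molecules of the two sides, in electronic energy at M06-2X/6-311+G(d,p)//B3LYP-D3(BJ)/def2-SVP in the gas phase. The pair with the shared name gives a reaction energy of -124.5 kcal/mol between the separate, relaxed molecules of the two sides, in electronic energy at ωB97X-D/def2-SVP//B3LYP-D3(BJ)/def2-SVP in the gas phase, and then a reaction energy of -117.5 kcal/mol between the separate, relaxed molecules of the two sides, in electronic energy at ωB97X-D/6-311+G(d,p)//B3LYP-D3(BJ)/def2-SVP in the gas phase.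

How far does each barrier lie from the one at the geometry's own level? Taking the levels in the same order, set against B3LYP-D3(BJ)/def2-SVP, B3LYP/6-31G(d)//B3LYP-D3(BJ)/def2-SVP raises the barrier, counted from the separated molecules, by 5.1 kcal/mol; both barriers are in electronic energy in the gas phase. Next, set against B3LYP-D3(BJ)/def2-SVP, PBE0-D3(BJ)/def2-SVP//B3LYP-D3(BJ)/def2-SVP moves the barrier, counted from the separated molecules, by 0.1 kcal/mol: the two values count as about the same; both barriers are in electronic energy in the gas phase. For the third single point, set against B3LYP-D3(BJ)/def2-SVP, M06-2X/6-311+G(d,p)//B3LYP-D3(BJ)/def2-SVP raises the barrier, counted from the separated molecules, by 3.7 kcal/mol; both barriers are in electronic energy in the gas phase. Turning to the pair, set against B3LYP-D3(BJ)/def2-SVP, ωB97X-D/def2-SVP//B3LYP-D3(BJ)/def2-SVP raises the barrier, counted from the separated molecules, by 2.4 kcal/mol; both barriers are in electronic energy in the gas phase. Finally, set against B3LYP-D3(BJ)/def2-SVP, ωB97X-D/6-311+G(d,p)//B3LYP-D3(BJ)/def2-SVP raises the barrier, counted from the separated molecules, by 3.0 kcal/mol; both barriers are in electronic energy in the gas phase.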